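`Brc1ccc([C:5]([CH2:9][CH2:8][CH:7]=[CH2:6])=[CH2:1])cc1`

Start with what you can read off the drawing. C5 carries a bromophenyl group and is double-bonded to the methylene end C1. Next to C5 stands C9, a methylene carbon joined to a second one, C8. C8 is joined to C7, which is double-bonded to the methylene end C6. Here is the step as drawn: `Brc1ccc([C:5]([CH2:9][CH2:8][CH:7]=[CH2:6])=[CH2:1])cc1>>Brc1ccc([C:5](=[CH2:9])[CH2:1][CH2:6][CH:7]=[CH2:8])cc1`. What changes? C6-C1 forms and C8-C9 breaks. C7-C8 rises to a double bond, and so does C9-C5. C6-C7 drops to a single bond, and so does C5-C1. The bromophenyl group stays on C5.

The step drawn here, read from left to right, is a Cope rearrangement. The molecules on the two sides of this step are the same, though atoms have changed places: the step is degenerate.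

At the saddle point, the six atoms of the ring in which the bonds form and break lie roughly as in the boat form of cyclohexane, not as in its chair form.

What would you expect from the structures alone? The forecaster reasoned that the same molecule on both sides would make the two halves of the path mirror images. The forecaster concluded that the transition state would sit at the midpoint and be central. The forecaster reasoned that neither bond would lead, and that breaking and forming would advance together. It expected one stage through one transition state. The forecaster expected the boat arrangement to push the barrier up. It expected the aryl group on C5 to pull the barrier slightly back.

Now follow the path, keeping in mind that what follows is electronic energy at B3LYP-D3(BJ)/def2-SVP in the gas phase, with each barrier counted from the minimum at the reactant end of the path, wherever nothing else is named. Keep one more convention too: by bond order is meant the Wiberg bond order in the IAO basis, by charge the IAO charge. The bonds to watch are C6-C1 and C8-C9. In the calculation, 4% of the way along the stretch of the path in which the bonds change, the electronic energy at B3LYP-D3(BJ)/def2-SVP in the gas phase lies 17.1 kcal/mol above the minimum at the reactant end of the path; C6-C1 measures 2.61 Å (bond order 0.04), C8-C9 measures 1.65 Å (0.92).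

Where does the transition state lie? 50% of the stretch of the path in which the bonds change lies before the transition state. As for its position, the blind forecast that the transition state would be central holds: at the transition state the two forming and breaking bonds stand, on average, at 50% of their change in bond order; under 40% counts as early and over 60% as late, so it is central; the per cent of the stretch measures something else, the place on the way.

How high does the saddle point stand? The calculation gives a barrier of 44.0 kcal/mol at ωB97M-V/def2-TZVP//B3LYP-D3(BJ)/def2-SVP in the gas phase, in electronic energy, above the minimum at the reactant end of the path. Beside it stands a barrier of 37.6 kcal/mol at B3LYP-D3(BJ)/def2-SVP in the gas phase, in electronic energy, above the minimum at the reactant end of the path. The blind forecast of 36.0 kcal/mol for the barrier in electronic energy above the minimum at the reactant end of the path at B3LYP-D3(BJ)/def2-SVP in the gas phase was 1.6 kcal/mol too low, which counts as a hit.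

Do C6-C1 and C8-C9 change together, or one after the other? The blind forecast that the two bonds would change together along the path has the numbers leaning against it: they put C8-C9 ahead, though not by enough on every measure for a firm call. Here, C8-C9 reaches half of its change at 46% of the stretch of the path in which the bonds change, and C6-C1 reaches half of its change at 54% of that stretch.

How many stages does the path run in? The blind forecast that the path would run in one stage holds: along the path the bonds change in one stage.

Look again at C6-C1 and C8-C9. Then, 96% of the way along the stretch of the path in which the bonds change, the electronic energy at B3LYP-D3(BJ)/def2-SVP in the gas phase lies 16.8 kcal/mol above the minimum at the reactant end of the path; C6-C1 measures 1.65 Å (bond order 0.92), C8-C9 measures 2.59 Å (0.05). The point at 96% of that stretch is not the path's end: its energy stands 15.0 kcal/mol above the minimum at the product end of the path. The step carries a 1.8 kcal/mol reaction energy at B3LYP-D3(BJ)/def2-SVP in the gas phase, in electronic energy, between the minima at the two ends of the path.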